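Picture yourself handed only the drawing `C[C@@H]1O[CH2:1][CH:7]=[CH:6][CH2:4]1>>C[C@@H]1O[CH:1]=[CH:7][CH:6]=[CH:4]1.[H][H]` and asked what happens. The forecaster thought at once of a loss of dihydrogen across the ring, with both hydrogens leaving in a single act. You can check the bookkeeping on the structure yourself. C1 sits next to the ring oxygen and carries H1. C4 sits next to the carbon that bears the methyl group and carries H4. Between them lie C7 and C6, joined by the double bond of the starting ring. C1-H1 breaks, C4-H4 breaks, and H4-H1 forms. In the drawn product C7-C1 rises to a double bond, C4-C6 rises to a double bond, and C6-C7 drops to a single bond. How many atoms take part? Six, and they close a ring at the transition state.

Where would the transition state lie along the way? The forecaster reasoned that the product diene would pay back only part of what two broken bonds to hydrogen cost, so the step should run against the energy. It reasoned that both of these bonds would have to stretch a good deal before the new bond between the hydrogens could be felt. A late transition state was therefore expected, with the two hydrogens expected to stand only somewhat further apart than in free dihydrogen. The forecaster judged that the hydrogen on C4 would be an ordinary allylic one, and it expected that bond to be the more reluctant of the two. As for the height, the forecaster argued that a cyclic hydrogen transfer of this constrained kind should be costly, and it expected no special reward in the product to soften the cost.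

Now to the calculation, geometry before energy. You start from C4-H4 at 1.11 Å at the reactant end of the path and C1-H1 at 1.10 Å. At the saddle point the calculation gives H4-H1 at 0.95 Å and C4-H4 at 1.58 Å and C1-H1 at 1.61 Å at the transition state. For reference, the free molecule at the far side has H4-H1 at 0.76 Å at the product end of the path.

How far have the bonds changed? A word on definitions: the bond orders are of Wiberg's kind, in the IAO basis and the charges are IAO charges. By that measure, the calculation gives that the three forming and breaking bonds have made 59% of their change in bond order on average at the transition state. For the two bonds to hydrogen, at the transition state, C1-H1 and C4-H4 are about equally far along, and along the path C1-H1 and C4-H4 change together. The carbon skeleton of the ring shows C4-C6 with a bond order of 1.42 at the transition state, C6-C7 with a bond order of 1.47 and C7-C1 with a bond order of 1.37. As for the course as a whole, the path has a single stage.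

Now you need the energies, and a convention for them: unless something else is named, an energy here is an electronic energy at B3LYP-D3(BJ)/def2-SVP in the gas phase, and a barrier is counted from the minimum at the reactant end of the path. The calculation gives a reaction energy of 29.1 kcal/mol in electronic energy between the minima at the two ends of the path at B3LYP-D3(BJ)/def2-SVP in the gas phase. And how high is the climb? According to the calculation, on this one geometry the barrier in electronic energy above the minimum at the reactant end of the path in the gas phase comes to 67.3 kcal/mol at M06-2X/def2-TZVP, 66.6 kcal/mol at ωB97M-V/def2-TZVP and 61.1 kcal/mol at B3LYP-D3(BJ)/def2-SVP.

That leaves the guesses, one at a time. On the distance between the two hydrogens: the blind forecast of 0.96 Å for H4-H1 at the transition state came out 0.01 Å too long, which counts as a hit. On the bond at C4: the forecast of 1.48 Å for C4-H4 came out 0.10 Å too short, which counts as a hit. On the place of the saddle point along the way: the blind forecast that the transition state would be late does not hold: the transition state is central. On the height: the blind forecast of 56.0 kcal/mol for the barrier in electronic energy above the minimum at the reactant end of the path at B3LYP-D3(BJ)/def2-SVP in the gas phase came out 5.1 kcal/mol too low.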